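What does "the barrier" of this step mean, and how high is it?

Start with what is drawn: `Cl[C:10]([CH:5]=[C:2]=[O:4])=[O:8].Cl[C:3]#[CH:1]>>Cl[c:10]1[cH:5][c:2](=[O:4])[c:3](Cl)[cH:1][o:8]1`. On the ketene molecule, C10 carries a chlorine and a double bond to O8. C10 is joined through C5 to the ketene carbon C2, which is double-bonded to O4. In the other molecule, a triple bond joins C3, which carries a chlorine, to C1, which carries a hydrogen. The new bonds are O8-C1 and C2-C3. The drawn product is a six-membered ring. The step drawn here, read from left to right, is a [4+2] cycloaddition of an alpha-oxoketene with an alkyne to a 4H-pyran-4-one.

From the structures alone, a forecaster would see a four-atom chain from O8 to C2 meeting the two alkyne carbons. The forecaster reasoned that the chlorine on C10 would make this chain a keener partner for the alkyne. It argued that alkynes were poorer partners than alkenes because the two new bonds must form out of a linear framework. It assumed a small cost for bringing the ketene into a planar shape. It expected a barrier somewhat above that of a ketene meeting a carbonyl partner. For the overall energy, the forecaster reasoned that two pi bonds would be traded for two sigma bonds. It thought the loss of the cumulated ketene should pay, and that a conjugated six-membered ring should pay too. It expected an exothermic step.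

A barrier is a difference, and a difference needs two ends, so let us fix them: what follows is electronic energy at ωB97M-V/def2-TZVP on geometries from B3LYP-D3(BJ)/def2-SVP in the gas phase wherever nothing else is named, with each barrier counted from the separated molecules. The calculation gives a 28.5 kcal/mol barrier in electronic energy above the separated molecules at ωB97M-V/def2-TZVP//B3LYP-D3(BJ)/def2-SVP in the gas phase. As for that height, the blind forecast of 23.0 kcal/mol for the barrier in electronic energy above the separated molecules at ωB97M-V/def2-TZVP//B3LYP-D3(BJ)/def2-SVP in the gas phase came out 5.5 kcal/mol too low.

Now take the lower end of the count. A second zero is the complex that the two partners form, and from it comes a 31.0 kcal/mol barrier in electronic energy above the complex of the two partners at ωB97M-V/def2-TZVP//B3LYP-D3(BJ)/def2-SVP in the gas phase. Counted from the complex of the two partners the barrier in electronic energy at B3LYP-D3(BJ)/def2-SVP in the gas phase is 3.5 kcal/mol higher than counted from the separated molecules. One caution: in a basis of this size each partner borrows the other's basis functions once the two are close, which lowers the complex and the transition state by a few kcal/mol against the separated molecules (basis-set superposition).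

Next, keep the geometries and change the method. On the geometries optimised at B3LYP-D3(BJ)/def2-SVP, the saddle point's and those of the minima on both sides, the barrier in electronic energy above the separated molecules in the gas phase comes to 20.8 kcal/mol at B3LYP-D3(BJ)/def2-SVP, 24.3 kcal/mol at B3LYP-D3(BJ)/def2-TZVP, 28.2 kcal/mol at M06-2X/6-311+G(d,p), 28.1 kcal/mol at ωB97X-D/6-311+G(d,p) and 28.5 kcal/mol at ωB97M-V/def2-TZVP. Set against the starting method, going from B3LYP-D3(BJ)/def2-SVP to B3LYP-D3(BJ)/def2-TZVP//B3LYP-D3(BJ)/def2-SVP, in electronic energy in the gas phase, raises the barrier, counted from the separated molecules, by 3.5 kcal/mol. Going from B3LYP-D3(BJ)/def2-SVP to M06-2X/6-311+G(d,p)//B3LYP-D3(BJ)/def2-SVP, in electronic energy in the gas phase, raises the barrier, counted from the separated molecules, by 7.4 kcal/mol. Likewise, going from B3LYP-D3(BJ)/def2-SVP to ωB97X-D/6-311+G(d,p)//B3LYP-D3(BJ)/def2-SVP, in electronic energy in the gas phase, raises the barrier, counted from the separated molecules, by 7.3 kcal/mol.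

Finally, we come to where the step leads. The two sides differ by a reaction energy of -49.8 kcal/mol in electronic energy between the separate, relaxed molecules of the two sides at ωB97M-V/def2-TZVP//B3LYP-D3(BJ)/def2-SVP in the gas phase. The blind forecast of -52.0 kcal/mol for the reaction energy in electronic energy between the separate, relaxed molecules of the two sides at ωB97M-V/def2-TZVP//B3LYP-D3(BJ)/def2-SVP in the gas phase came out 2.2 kcal/mol too low. The path spans a reaction energy of -47.3 kcal/mol in electronic energy between the minima at the two ends of the path at ωB97M-V/def2-TZVP//B3LYP-D3(BJ)/def2-SVP in the gas phase. Its geometries carry a reaction energy of -50.2 kcal/mol in electronic energy between the minima at the two ends of the path at B3LYP-D3(BJ)/def2-SVP in the gas phase.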